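Bonds first: in `C[N:9](C)[C:7](=[O:2])[CH2:5][C:3]#N>>[O:2]=[C:7]=[CH2:5].C[N:9](C)[C:3]#N`, N9-C3 has to form, while C5-C3 and N9-C7 have to break. Read off the drawn structures, the nitrogen N9 starts on the carbonyl carbon C7 and ends on C3, the carbon of the cyano group, and C3 parts from the methylene carbon C5. One molecule becomes two. C5-C7 rises to a double bond. What has to be known about the path that connects these structures? At the saddle point, four of the five labelled atoms form a ring, and C7-O2, a bond that changes only in its computed order, lies outside it.

That saddle point and the minima on both sides were optimised at B3LYP-D3(BJ)/def2-SVP, in gas phase. Every other level in this account is a single point on those same geometries. A sceptic asks two things of any barrier: at which level does it stand, and how far does the number differ at another level? Both questions need a convention for the energies. Unless something else is named, an energy here is an electronic energy at B3LYP-D3(BJ)/def2-SVP in the gas phase, and a barrier is counted from the minimum at the reactant end of the path.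

The shifts come first. What does the dispersion term do to the barrier at the geometry's own level? At B3LYP-D3(BJ)/def2-SVP, in electronic energy, the D3(BJ) dispersion term lowers the barrier, counted from the minimum at the reactant end of the path, by 1.5 kcal/mol. There remains the level with another method and another basis set. What does going there do to the barrier, on the same structures? Set against B3LYP-D3(BJ)/def2-SVP, ωB97M-V/def2-TZVP//B3LYP-D3(BJ)/def2-SVP raises the barrier, counted from the minimum at the reactant end of the path, by 1.3 kcal/mol, both in electronic energy in the gas phase.

Shifts alone leave the barrier itself open. How high is it, then, level by level, in the same order? Keeping the structures of the saddle point and of the minima on both sides as B3LYP-D3(BJ)/def2-SVP gave them, the barrier in electronic energy above the minimum at the reactant end of the path in the gas phase is 81.1 kcal/mol at B3LYP-D3(BJ)/def2-SVP, 82.6 kcal/mol at B3LYP/def2-SVP and 82.5 kcal/mol at ωB97M-V/def2-TZVP.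

The two ends of the path still need to be set against each other. What separates the minimum on the reactant side from the minimum on the product side? For the step as a whole, the calculation finds a reaction energy of 38.1 kcal/mol in electronic energy between the minima at the two ends of the path at B3LYP-D3(BJ)/def2-SVP in the gas phase. Beside it stands a reaction energy of 37.4 kcal/mol in electronic energy between the minima at the two ends of the path at B3LYP/def2-SVP//B3LYP-D3(BJ)/def2-SVP in the gas phase. And then comes a reaction energy of 38.5 kcal/mol in electronic energy between the minima at the two ends of the path at ωB97M-V/def2-TZVP//B3LYP-D3(BJ)/def2-SVP in the gas phase.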